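`CC(C)O[C:1](=[O:7])[CH:2]=[C:4]=[O:3].CO[C:6]#[CH:9]>>CO[c:6]1[o:7][c:1](OC(C)C)[cH:2][c:4](=[O:3])[cH:9]1`

`CC(C)O[C:1](=[O:7])[CH:2]=[C:4]=[O:3].C[C:6]#[CH:9]>>CC(C)O[c:1]1[o:7][c:6](C)[cH:9][c:4](=[O:3])[cH:2]1`

Read from left to right, both reactions drawn here are of one class: each is a [4+2] cycloaddition of an alpha-oxoketene with an alkyne to a 4H-pyran-4-one.

The single change between the two structures is the group on C6 of the alkyne: the methoxy member carries a methoxy group on that carbon, the methyl member a methyl group. C9, the other alkyne carbon, bears a hydrogen in both. The group is bonded directly to C6, an atom that gains a new bond in the reaction. The other partner, common to both members, is a ketene that carries an isopropyl ester group: C1 holds the isopropoxy group and the carbonyl oxygen O7, and C2, with its hydrogen, links C1 to the ketene carbon C4, which ends in O3. Two bonds form, O7-C6 and C4-C9, and no bond breaks as drawn. C1-C2 rises to a double bond, O7-C1 drops to a single bond and C2-C4 drops to a single bond. C6-C9, a triple bond in the alkyne, is a double bond in the product. Each product is a six-membered ring of five carbons and one oxygen. Around it run O7, C1, C2, C4, C9 and C6; C4 bears O3 as a ketone, and C1 keeps the isopropoxy group.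

All barriers here come from one level, B3LYP-D3(BJ)/def2-SVP, in the gas phase; no lower barrier is named where the two lie within 1.0 kcal/mol; a barrier means, for both members, the height above the separated molecules; one set of geometries, from B3LYP-D3(BJ)/def2-SVP, serves both kinds of energy, and the harmonic frequencies come from there too; the free energies are for 298.15 K, each molecule taken as an ideal gas at 1 atm; from two separated molecules a barrier in free energy also counts the free motion that is lost when the two move as one at the saddle point, which the electronic energy leaves out.

For the methoxy member the barrier in electronic energy is 4.3 kcal/mol, for the methyl member it is 14.8 kcal/mol: the two lie 10.5 kcal/mol apart, and the methoxy member has the lower barrier.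

In free energy one finds a barrier of 17.0 kcal/mol for the methoxy member and of 26.9 kcal/mol for the methyl member; the methoxy member's is the lower by 9.9 kcal/mol.

Going from electronic energy to free energy, the barrier of the methoxy member moves by +12.7 kcal/mol, that of the methyl member by +12.1 kcal/mol; taken as the methyl member's barrier less the methoxy member's, the gap is +10.5 kcal/mol in electronic energy and +9.9 kcal/mol in free energy, a move of 0.6 kcal/mol.

Across 301 counted pairs of 218 reactions in this class, the same change of the kind of energy moves a barrier by 12.7 kcal/mol in the median and a pair's gap by 0.5 kcal/mol, sizes without sign; eight of ten gaps move by 0.8 kcal/mol or less; the order that is called in electronic energy, in 196 pairs, stands in free energy in 170, is turned round in none and is too close to call in 26; the count takes in this pair too.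

Turning to a further pair of the class, the gap in electronic energy stands for the gap in free energy, give or take 0.8 kcal/mol in eight cases of ten; the barriers themselves move at least twice as far: 12.7 kcal/mol in the median against 0.5 kcal/mol; these numbers leave aside how near the harmonic treatment comes to the truth.

This pair's gap moves by 0.6 kcal/mol, within the allowance of 0.8 kcal/mol; the pair's order holds: the methoxy member has the lower barrier in electronic energy and in free energy.

How often such an estimate holds was counted on some computed cases of the class; for further cases it may hold less often.

Outside that comparison, on the same geometries, the more reliable ωB97M-V/def2-TZVP gives electronic barriers of 11.3 kcal/mol for the methoxy member and 22.6 kcal/mol for the methyl member.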